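The forecaster could see the structures and the two bonds marked to break, and that was all: no energy, no length, no bond order. What lay before it was this step: `COc1ccc([C:11]2=[CH:8][C@@H:1]3[C:6](=O)[O:10][C@H:3]2[CH:5]=[CH:4]3)cc1>>O=[C:6]=[O:10].COc1ccc(-[c:11]2[cH:3][cH:5][cH:4][cH:1][cH:8]2)cc1`. As drawn, from left to right, this step is a retro-Diels-Alder loss of carbon dioxide from the bicyclic adduct of a 2-pyrone and an alkyne. Reading the drawing, C6 and O10 make up the lactone bridge, tied to the six-membered carbocycle at C1 and at C3. The bonds C1-C6 and C3-O10 break. The bridge leaves as carbon dioxide, and the carbocycle of C1, C8, C11, C3, C5 and C4 ends as a benzene ring with the methoxyphenyl group on C11.

What can be judged from that alone? The forecaster reasoned that trading the bicyclic framework for a benzene ring and carbon dioxide would release a large driving force. A step with so large a driving force should pass through an early transition state that resembles the reactant. Both breaking bonds should be stretched only moderately. A figure for the free-energy barrier was guessed from the same payoff. The forecaster thought the carbon-oxygen bond weaker and more polarizable than the carbon-carbon bond. It also expected aryl conjugation developing from C11 to assist that cleavage, which is probably mistaken: on the middle carbon of the allyl unit C3-C11-C8, the aryl group is only cross-conjugated with any charge building at C3. On the forecaster's reasoning, C3-O10 should end up somewhat longer than C1-C6 at the transition state, and each of the two was given a guessed length.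

Each of these claims needs its own test, and an energy means nothing until its terms are fixed: unless something else is named, an energy here is a free energy (harmonic, 1 atm) at ωB97X-D/def2-SVP on geometries from B3LYP-D3(BJ)/def2-SVP in the gas phase, and a barrier is counted from the reactant at its lowest located minimum. What does the whole step give up? The overall balance comes out as a -57.1 kcal/mol reaction energy in free energy (harmonic, 1 atm) between the separate, relaxed molecules of the two sides at ωB97X-D/def2-SVP//B3LYP-D3(BJ)/def2-SVP in the gas phase. How high is the pass between the two sides? The path has to cross an 18.5 kcal/mol barrier in free energy (harmonic, 1 atm) above the reactant at its lowest located minimum at ωB97X-D/def2-SVP//B3LYP-D3(BJ)/def2-SVP in the gas phase. The blind forecast of 25.0 kcal/mol for the barrier in free energy (harmonic, 1 atm) above the reactant at its lowest located minimum at ωB97X-D/def2-SVP//B3LYP-D3(BJ)/def2-SVP in the gas phase was 6.5 kcal/mol too high.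

Next, the geometry, one bond at a time. How far does the carbon-carbon bond stretch on the way up? The optimised structures have C1-C6 at 1.55 Å at the reactant end of the path and C1-C6 at 1.74 Å at the transition state. The forecast of 2.05 Å for C1-C6 was 0.31 Å too long. The carbon-oxygen bond needs the same test. It runs from C3-O10 at 1.46 Å at the reactant end of the path to C3-O10 at 1.92 Å at the transition state. The forecast of 2.20 Å for C3-O10 was 0.28 Å too long.

A second measure is the bond order, and its terms need fixing as well: the bond orders are of Wiberg's kind, in the IAO basis and the charges are IAO charges, at B3LYP-D3(BJ)/def2-SVP. What is left of the two bonds at the saddle point? The calculation has C1-C6 with a bond order of 0.65 at the transition state and C3-O10 with a bond order of 0.46. Does the path pause anywhere between its two ends? The path has a single stage. And in what sequence do the two bonds move? Along the path C3-O10 changes before C1-C6, with a synchronicity of 0.73 at the transition state. That leaves the question of how much of the journey lies behind the saddle point. C1-C6 has covered 28% of the way to its product bond order at the transition state, and C3-O10 has covered 49% of the way to its product bond order. The two breaking bonds have made 39% of their change in bond order on average. The blind forecast that the transition state would be early holds: this is an early transition state.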